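`C[N-:7][N+:3]#[C:6]C1CCCC1.C[N:2]=[CH2:4]`

Two new bonds have to be made in this step, C6-N2 and N7-C4, and N2-C4 drops to a single bond. Here is the reaction as drawn: `C[N-:7][N+:3]#[C:6]C1CCCC1.C[N:2]=[CH2:4]>>C[N:7]1[N:3]=[C:6](C2CCCC2)[N:2](C)[CH2:4]1`. The step drawn here, read from left to right, is a 1,3-dipolar cycloaddition of a nitrile imine to an imine.

Take the left side atom by atom, as you would at the board. N7 carries a methyl group and the formal negative charge. Its neighbour N3 carries the formal positive charge and is tied to C6 by a triple bond, and C6 bears the cyclopentyl ring. In the partner, N2 carries a methyl group, and C4 is a methylene end joined to N2 by a double bond.

Now connect C6 to N2 and N7 to C4. What do you get? A ring of five atoms closes, made of N7, N3, C6, N2 and C4. In the drawn product, C4 is the methylene between N7 and N2, the methyl groups stay on N7 and N2, the cyclopentyl ring stays on C6, and C6-N3 is drawn double. The formal charges are gone.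

What does that leave open? The drawing tells you nothing about energies, so we walk the path from the reactant end. You need two conventions for this. Here the level is B3LYP-D3(BJ)/def2-SVP in the gas phase, energies are told in electronic energy and a barrier is measured from the complex of the two partners, save where something else is named. Also, by bond order is meant the Wiberg bond order in the IAO basis, by charge the IAO charge.

Where does the transition state lie? The transition state is reached at 33% of the stretch of the path in which the bonds change. Look at C6-N2 and N7-C4 there: the point at 33% of the stretch of the path in which the bonds change has an electronic energy at B3LYP-D3(BJ)/def2-SVP in the gas phase of 9.4 kcal/mol above the complex of the two partners, with 2.23 Å for C6-N2 (bond order 0.24), 2.35 Å for N7-C4 (0.22).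

How high is that climb, then? The calculation gives a 9.4 kcal/mol barrier at B3LYP-D3(BJ)/def2-SVP in the gas phase, in electronic energy, above the complex of the two partners. Beside it stands a 10.0 kcal/mol barrier at ωB97M-V/def2-TZVP//B3LYP-D3(BJ)/def2-SVP in the gas phase, in electronic energy, above the complex of the two partners.

How far have the two forming bonds got at the transition state? At the transition state the two forming bonds stand, on average, at 21% of their change in bond order; under 40% counts as early and over 60% as late, so it is early; the per cent of the stretch measures something else, the place on the way. The path has a single stage.

Now turn again to C6-N2 and N7-C4, and keep your eye on those two labels: the point at 76% of the stretch of the path in which the bonds change has an electronic energy at B3LYP-D3(BJ)/def2-SVP in the gas phase of 22.0 kcal/mol below the complex of the two partners, with 1.63 Å for C6-N2 (bond order 0.87), 1.81 Å for N7-C4 (0.78). From the point at 76% of that stretch the energy has 35.5 kcal/mol yet to fall to the minimum at the product end of the path. For the whole step the calculation finds a reaction energy of -57.5 kcal/mol at B3LYP-D3(BJ)/def2-SVP in the gas phase, in electronic energy, between the minima at the two ends of the path.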